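The bonds to make and break all sit in this drawing, `CC(C)(C1CC1)[C:8]#[CH:4].C[BH:2]C>>CC(C)(C1CC1)/[CH:8]=[CH:4]/[B:2](C)C`: C4-B2 and C8-H2 are new, B2-H2 is gone. As drawn, from left to right, this step is a hydroboration of an alkyne by a free monomeric borane, boron and hydrogen adding to one side over four centres. Left side, two molecules. The alkyne has its triple bond between C4 and C8. C4 is the terminal carbon and carries one hydrogen; C8 carries a carbon that bears two methyl groups and a cyclopropyl ring. The other molecule is dimethylborane, where B2 has three neighbours: two methyl carbons and H2. Right side, one molecule, an alkenylborane. H2 passes from B2 to C8, and B2 is now bonded to C4. C4-C8 is a double bond on this side. C4 holds B2 and its one hydrogen; C8 holds the former H2 and the carbon with the two methyl groups and the ring. Boron again has three neighbours, all carbons now: the two methyl carbons and C4. Across the double bond, as drawn, B2 and that substituted carbon stand on opposite sides. B2 and H2 stand on the same side. Only the level of the energy changes: the geometries are those of B3LYP-D3(BJ)/def2-SVP; the comparison is of electronic energies in the gas phase; by reaction energy is meant the difference between the separate, relaxed molecules of the two sides. From M06-2X/def2-TZVP to ωB97M-V/def2-TZVP this step's reaction energy goes from -47.2 kcal/mol to -49.3 kcal/mol; that is a shift of -2.1 kcal/mol. For this class (104 counted steps), the same change of level shifts the reaction energy by -1.9 kcal/mol in the median, by -2.3 kcal/mol to -1.4 kcal/mol in eight of ten; among those counted, this step lies inside that span. For a further step of this class, the reaction energy at ωB97M-V/def2-TZVP is estimated as the one at M06-2X/def2-TZVP less 1.9 kcal/mol; the margin is 0.5 kcal/mol (how far the span above reaches from its median); the margin is on the shift between the two levels alone, not on how accurate either level is. This step by the rule: -47.2 kcal/mol less 1.9 kcal/mol comes to -49.1 kcal/mol; the calculation at ωB97M-V/def2-TZVP has -49.3 kcal/mol; the difference, 0.2 kcal/mol, is inside the margin.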